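Let us start at the board with what stays the same. In both reactions the partner is propyne, `C#CC`, and the other molecule is a nitrile oxide, with its carbon, nitrogen and oxygen in a row. We draw one of the two in full: `C[Si](C)(C)[C:1]#[N+:6][O-:3].C[C:2]#[CH:4]>>C[Si](C)(C)[c:1]1[n:6][o:3][c:2](C)[cH:4]1`. The labels carry over to the other reaction. C1 is the nitrile oxide carbon, joined to N6, and N6 is joined to O3. On the propyne, C2 bears the methyl group and C4 bears the hydrogen. Two bonds form, C1-C4 and O3-C2, and the reacting atoms form a ring of five atoms at the transition state. In both products, the methyl group stands on the ring carbon bonded to O3.

Now for what we change: the group on C1. One reaction starts from `C[Si](C)(C)[C:1]#[N+:6][O-:3]`, the trimethylsilyl member, with silicon bonded directly to C1. The other starts from `[O-:3][N+:6]#[C:1]c1ccc(F)cc1`, the 4-fluorophenyl member, with a ring carbon bonded to C1 and the fluorine para to it. Either way, the group stands on an atom that takes on a new bond.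

That leaves us with some questions. How high is each barrier? How far has each new bond come at the transition state? What charge sits on C1 there? Where does each reaction end?

We need a convention for the energies: unless something else is named, an energy here is an electronic energy at ωB97M-V/def2-TZVP on geometries from B3LYP-D3(BJ)/def2-SVP in the gas phase, and a barrier is counted from the separated molecules. In the calculation, from the 4-fluorophenyl member to the trimethylsilyl member the barrier in electronic energy above the separated molecules at ωB97M-V/def2-TZVP//B3LYP-D3(BJ)/def2-SVP in the gas phase goes up by 5.5 kcal/mol, from 14.8 kcal/mol to 20.3 kcal/mol.

Now we put the two transition states side by side. For what follows, the bond orders are of Wiberg's kind, in the IAO basis and the charges are IAO charges, at B3LYP-D3(BJ)/def2-SVP. The bond to ask about is C1-C4, on the atom that carries the changed group. Then we turn to O3-C2, and to the charges on the other reacting atoms. Here, the two members are about the same in the share of its change in bond order that C1-C4 has made, the share of its change in bond order that O3-C2 has made, the charge on O3, the charge on C4 and the charge on C2, all at the transition state. As for the place of the saddle point along the path, the transition state is early in both members.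

The changed group sits on C1. We look next at the charge on that atom. In the optimised structures, the charge on C1 at the transition state of the 4-fluorophenyl member, 0.03 e, is more positive than that at the transition state of the trimethylsilyl member, -0.25 e.

Where does each reaction end? In the computed energies, the reaction energy in electronic energy between the separate, relaxed molecules of the two sides at ωB97M-V/def2-TZVP//B3LYP-D3(BJ)/def2-SVP in the gas phase for the trimethylsilyl member, -69.8 kcal/mol, is higher than that for the 4-fluorophenyl member, -85.7 kcal/mol.

One further pair of barriers from the calculation belongs on the board: the barrier in electronic energy above the separated molecules at B3LYP-D3(BJ)/def2-SVP in the gas phase for the 4-fluorophenyl member, 10.6 kcal/mol, is lower than that for the trimethylsilyl member, 15.8 kcal/mol.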